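`N#C/[CH:3]=[CH:8]/[CH:4]=[CH2:7].C1CC1[CH:5]=[O:6]>>N#C[C@@H:3]1[CH:8]=[CH:4][CH2:7][O:6][C@H:5]1C1CC1`

`[CH2:3]=[CH:8][CH:4]=[CH2:7].C1CC1[CH:5]=[O:6]>>C1CC1[C@H:5]1[CH2:3][CH:8]=[CH:4][CH2:7][O:6]1`

As drawn, from left to right, either reaction is a hetero-Diels-Alder reaction of a diene with a heterodienophile.

The single change between the two structures stands on C3, one terminal carbon of the diene: the cyano member carries a cyano group there, and the hydrogen member carries a hydrogen atom. Each diene is an open chain of four carbons in the order C3, C8, C4, C7, with double bonds between C3 and C8 and between C4 and C7. The partner in both reactions is cyclopropanecarbaldehyde, whose carbonyl carbon C5 bears a cyclopropyl ring and whose carbonyl oxygen is O6.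

Two bonds are new in both reactions: C3-C5 forms and C7-O6 forms. No bond breaks as drawn. C3-C8 drops to a single bond, C4-C7 drops to a single bond, C5-O6 drops to a single bond, and C8-C4 rises to a double bond. The cyano group therefore stands directly on an atom that gains a bond, while C7, at the other end of the diene, is a methylene in both members.

Each product is a six-membered ring of C3, C8, C4, C7, O6 and C5, with the cyclopropyl ring on C5. In the product of the cyano member, C3 bears the cyano group; in that of the hydrogen member, C3 is a methylene.

No structure is optimised anew in the solvent model: the geometries are the gas-phase ones; electronic energy and the level B3LYP-D3(BJ)/def2-SVP hold for every barrier here; which barrier is the lower is said only for gaps over 1.0 kcal/mol; both members' barriers are counted from the separated molecules. Each member's transition state is the exo one; the endo paths are not compared here.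

For the cyano member the barrier in the gas phase is 23.6 kcal/mol, for the hydrogen member it is 25.4 kcal/mol, a gap of 1.8 kcal/mol with the cyano member as the lower.

In a conductor-like polarizable continuum model of toluene, the cyano member has a barrier of 24.2 kcal/mol and the hydrogen member one of 25.8 kcal/mol; between the two lies a gap of 1.6 kcal/mol, the cyano member being the lower.

Between the gas phase and the conductor-like model of toluene the two barriers move by +0.6 kcal/mol (the cyano member) and +0.4 kcal/mol (the hydrogen member); with its sign, as the hydrogen member's barrier less the cyano member's, the gap reads +1.8 kcal/mol and then +1.6 kcal/mol: a move of 0.2 kcal/mol.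

Among 507 counted pairs that 515 reactions of the class form, the median size of a barrier's move is 0.5 kcal/mol, that of a gap's move 0.3 kcal/mol; 0.7 kcal/mol or less holds for eight of ten gaps; of the 355 pairs whose gap is called in the gas phase, the order is kept in the conductor-like model of toluene by 337, turned round by none and too close to call for 18; the count holds this pair too.

Where a further pair of the class comes in, the gap in the conductor-like model of toluene is usually found within 0.7 kcal/mol of the gap in the gas phase; a single barrier moves further, though by less than twice as much: 0.5 kcal/mol in the median against 0.3 kcal/mol; the 0.7 kcal/mol comes from the spread of the gaps' moves and holds nothing of the error of the continuum model.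

The gap of this pair moves by 0.2 kcal/mol, which lies within the 0.7 kcal/mol of eight in ten; and the order stands: the lower barrier is the cyano member's in the gas phase and in the conductor-like model of toluene.

How often such an estimate holds was counted on some computed cases of the class; for further cases it may hold less often.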